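`CC[C@:4]1(C(=O)N(C)C)[CH2:6][C:5](=O)[O:3]1>>CC[C:4](C(=O)N(C)C)=[O:3].O=[C:5]=[CH2:6]`

`CC[C@@:4]1(c2cc(F)cc(F)c2)[CH2:6][C:5](=O)[O:3]1>>CC[C:4](c1cc(F)cc(F)c1)=[O:3].O=[C:5]=[CH2:6]`

One class holds both reactions shown: taken from left to right as drawn, either one is a [2+2] cycloreversion of a beta-lactone to a ketene and a carbonyl compound.

One change separates the two structures: the group on C4. The dimethylcarbamoyl member has a dimethylcarbamoyl group there, joined to C4 through its carbonyl carbon. The 3,5-difluorophenyl member has a 3,5-difluorophenyl ring there, joined to C4 through a ring carbon, with its two fluorines meta to that carbon.

Left-hand side, either member: one molecule, built on a four-membered ring of C4, C6, C5 and O3. C5 also carries a carbonyl oxygen outside the ring, C6 is a methylene, and C4 carries an ethyl group next to the varied group.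

Right-hand side, either member: two molecules. One is ketene, made up of C6, C5 and the carbonyl oxygen of C5. The other is a carbonyl compound with O3 on C4.

Bond changes, the same in both members: C6-C4 and O3-C5 are gone. C4-O3 and C5-C6, single in the ring on the left, are double on the right.

Varied group: directly on C4 on both sides. On the left, it is on the ring atom that holds C6-C4 and C4-O3. On the right, it is on the carbon of the C4-O3 double bond, and the ketene carries none of it.

One definition serves both members: right-hand side less left-hand side, taken between the separate, relaxed molecules of the two sides; only the medium changes; the reaction energies stay electronic and at B3LYP-D3(BJ)/def2-SVP; the structures of reactants and products were optimised once, in the gas phase, and both media use them; two reaction energies within 1.0 kcal/mol of each other are too close to call; otherwise the more negative one is named as the lower.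

The dimethylcarbamoyl member's reaction energy in the gas phase amounts to 29.8 kcal/mol, the 3,5-difluorophenyl member's to 26.3 kcal/mol: a difference of 3.5 kcal/mol, and the 3,5-difluorophenyl member lies lower.

In a conductor-like polarizable continuum model of acetonitrile the reaction energy of the dimethylcarbamoyl member is 30.1 kcal/mol and that of the 3,5-difluorophenyl member 26.5 kcal/mol; the two differ by 3.6 kcal/mol, with the 3,5-difluorophenyl member the lower.

The 3,5-difluorophenyl member's reaction energy less the dimethylcarbamoyl member's equals the energy of an exchange on paper, in which the 3,5-difluorophenyl member's reaction runs forwards and the dimethylcarbamoyl member's backwards.

The dimethylcarbamoyl member's reaction energy shifts by +0.3 kcal/mol between the gas phase and the conductor-like model of acetonitrile; the 3,5-difluorophenyl member's shifts by +0.2 kcal/mol; the difference reads -3.5 kcal/mol in the gas phase and -3.6 kcal/mol in the conductor-like model of acetonitrile and so changes by 0.1 kcal/mol.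

For this class the count runs over 170 pairs, which draw on 138 reactions: one reaction energy shifts by 0.4 kcal/mol and a pair's difference by 0.5 kcal/mol (median sizes); in eight pairs out of ten the difference changes by 1.0 kcal/mol at most; ranking is possible in the gas phase for 136 pairs: in the conductor-like model of acetonitrile the ranking comes out the same in 129, opposite in none, too close to call in 7; this pair was itself counted.

On a further pair from this class, no correction is applied: the difference in the gas phase is taken over in the conductor-like model of acetonitrile, and eight times out of ten that misses by 1.0 kcal/mol or less; in 129 of the 136 ranked pairs the lower member stays the same; single reaction energies are shifted no more than differences in this class: 0.4 kcal/mol against 0.5 kcal/mol in the median; the 1.0 kcal/mol reflects how the differences scatter, not how accurate the continuum model is.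

In this pair the difference changes by 0.1 kcal/mol, within the rule's 1.0 kcal/mol; and the 3,5-difluorophenyl member keeps the lower reaction energy from the gas phase to the conductor-like model of acetonitrile.

How often such an estimate holds was counted on some computed cases of the class; for further cases it may hold less often.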